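`C[C:4](C)=[CH:8][CH2:7][O:6][S@:5](=O)C1CC1`

What does exchanging the cyclopropyl group on S5 for the methoxymethyl group do to the barrier and the transition state of this rearrangement?

The bonds change in a ring of five atoms, C4, C8, C7, O6 and S5, as the reaction of the cyclopropyl member shows: `C[C:4](C)=[CH:8][CH2:7][O:6][S@:5](=O)C1CC1>>C[C:4](C)([CH:8]=[CH2:7])[S@@:5](=O)(C1CC1)=[O:6]`. The methoxymethyl member starts from `COC[S@@:5](=O)[O:6][CH2:7][CH:8]=[C:4](C)C` and has the same ring. In both reactants S5 is bonded to O6, O6 to C7 and C7 to C8, and C8 is double-bonded to C4, which bears two methyl groups. C4-S5 forms and C7-O6 breaks. O6-S5 rises to a double bond, C8-C7 rises to a double bond, and C4-C8 drops to a single bond.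

The one change is the group on S5. That atom belongs to the ring and gains a bond, so the varied group sits directly on a reacting atom. Two questions are open. What happens to the barrier, and what differs at the transition state?

Energies are given in electronic energy at ωB97M-V/def2-TZVP//B3LYP-D3(BJ)/def2-SVP in the gas phase and a barrier is counted from the reactant at its lowest located minimum, unless something else is named. For the barrier, the calculation finds that going from the cyclopropyl member to the methoxymethyl member lowers the barrier in electronic energy above the reactant at its lowest located minimum at ωB97M-V/def2-TZVP//B3LYP-D3(BJ)/def2-SVP in the gas phase by 1.5 kcal/mol, from 33.6 kcal/mol to 32.1 kcal/mol.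

Now the transition states. The bond orders are of Wiberg's kind, in the IAO basis and the charges are IAO charges, at B3LYP-D3(BJ)/def2-SVP. The varied group stands on S5. How does C4-S5, the bond at that atom, stand against C7-O6, the bond that breaks at O6? In the computed structures, at the transition state of the cyclopropyl member, C7-O6 is further along than C4-S5. Turning to the other member, C7-O6 is further along than C4-S5 at the transition state of the methoxymethyl member. Along the path, the transition state is central in both members. Set side by side, the two members are about the same in the mean share of their change in bond order that the two forming and breaking bonds have made, the charge on C4, the charge on C7, the charge on O6 and the synchronicity, all at the transition state.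

What of S5 itself, the atom that carries the varied group? Here the charge on S5 at the transition state of the cyclopropyl member, 1.40 e, is more positive than that at the transition state of the methoxymethyl member, 1.34 e.

Where does each member end? The products are `[CH2:7]=[CH:8][C:4](C)(C)[S:5](=O)(=[O:6])C1CC1` and `[CH2:7]=[CH:8][C:4](C)(C)[S:5](=O)(=[O:6])COC`, with S5 bonded to two oxygen atoms and to C4. For these end points, the reaction energy in electronic energy between the reactant and the product, each at its lowest located minimum at ωB97M-V/def2-TZVP//B3LYP-D3(BJ)/def2-SVP in the gas phase for the methoxymethyl member, -10.0 kcal/mol, is higher than that for the cyclopropyl member, -12.0 kcal/mol.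

The two barriers again, now from the geometry calculation: the barrier in electronic energy above the reactant at its lowest located minimum at B3LYP-D3(BJ)/def2-SVP in the gas phase for the cyclopropyl member, 32.1 kcal/mol, and that for the methoxymethyl member, 31.3 kcal/mol, are about the same.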